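`[CH2:3]=[N+:5]=[N-:9].CC(=O)[C:6](C)=[CH2:7]`

The ring of atoms in which the bonds change has five members: C3, N5, N9, C6 and C7. Three of them come from diazomethane, `[CH2:3]=[N+:5]=[N-:9]`, a straight chain of one carbon and two nitrogens. C3 is its methylene carbon, carrying two hydrogens and no other group. N5 is the central nitrogen, with the formal plus charge, and N9 is the terminal nitrogen, with the formal minus charge.

The other two ring atoms are the alkene carbons of the enone `CC(=O)[C:6](C)=[CH2:7]`. C7 is a bare methylene end. C6 is the substituted end and has no hydrogen: it carries a methyl group and an acetyl group, and the carbonyl carbon of the acetyl group is bonded directly to C6. The carbonyl group itself stays outside the ring.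

The whole reaction, with labels: `[CH2:3]=[N+:5]=[N-:9].CC(=O)[C:6](C)=[CH2:7]>>CC(=O)[C@:6]1(C)[N:9]=[N:5][CH2:3][CH2:7]1`.

C3-C7 forms, a new bond from the diazo carbon to the methylene end of the alkene. N9-C6 forms, a new bond from the terminal nitrogen to the substituted alkene carbon. In the same step, C3-N5 drops to a single bond, and C7-C6 drops to a single bond. N5 and N9 are drawn with a double bond in both the reactant and the product. Nothing leaves: every atom of both molecules ends up in the product.

That product, `CC(=O)[C@@:6]1(C)[CH2:7][CH2:3][N:5]=[N:9]1`, is a pyrazoline, a five-membered ring of three carbons and two adjacent nitrogens. Going round it: C6, N9, N5, C3, C7, and back to C6. C3 and C7 are now two neighbouring methylene groups. C6 is a quaternary stereocentre, bonded to N9 and C7 in the ring. Both of its groups, the methyl and the acetyl, stay on it, so they end up on the ring carbon attached to N9.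

For this reaction's class there is a card, counted over 55 reactions that we computed ourselves; as drawn, each is a 1,3-dipolar cycloaddition of a diazo compound to an alkene, and each has a path that joins its two ends; all of them are computed here along the path that bonds the substituted carbon of the alkene to the nitrogen end of the dipole, pair a diazo compound with a 1,1-disubstituted alkene, and vary in the group on the diazo carbon and in the second group on the carbon that bears a methyl group. At ωB97M-V/def2-TZVP//B3LYP-D3(BJ)/def2-SVP in the gas phase, all energies are electronic; a barrier counts from the separated molecules. The card's median barrier is 16.9 kcal/mol, and eight of ten of its barriers lie between 11.4 kcal/mol and 22.4 kcal/mol. As an estimate for a member left out, the median of the others has a mean absolute error of 3.8 kcal/mol; for 31% of the members it lies within two kcal/mol. For this reaction the estimate, the median of the other members, is 16.9 kcal/mol. Computed for this reaction itself, the barrier is 11.1 kcal/mol. Against the card's middle eight tenths this barrier lies under the span's lower end. The estimate missed by 5.8 kcal/mol, too high; that is larger than the card's mean error of 3.8 kcal/mol. At the saddle point, for C3-C7 the card's middle eight tenths run from 2.11 Å to 2.24 Å, the card's estimate is 2.20 Å, the calculated length 2.16 Å; for N9-C6 the card's middle eight tenths run from 2.21 Å to 2.47 Å, the card's estimate is 2.32 Å, the calculated length 2.50 Å. By how far its bonds have changed, this is an early transition state.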